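Each reacting carbon in this step carries a methyl group and a double bond to a nitrogen that bears one hydrogen: `[H]/N=[CH:4]\C.[H]/N=[C:5](\C)[NH2:9]>>[H]/N=[C:4](C)/[C:5](C)=N/[H].[NH3:9]`. The steps of one class all share one pattern of changing bonds between the same elements; in this step a carbon-carbon bond forms, a hydrogen-nitrogen bond forms, a carbon-hydrogen bond breaks and a carbon-nitrogen bond breaks; the members are steps that start from two molecules, taken from a public data set and computed anew. For the class it counts which bonds change and which of them share an atom, nothing else in the molecules; no member has more than 10 non-hydrogen atoms. In the imine `[H]/N=[CH:4]\C`, the third substituent on C4 is the hydrogen H4. In the amidine `[H]/N=[C:5](\C)[NH2:9]`, the third substituent on C5 is an amino group whose nitrogen, N9, bears two hydrogens. The reacting atoms are therefore C4 and H4 of one molecule and C5 and N9 of the other. C4-H4 breaks at the imine carbon, and C5-N9 breaks at the amidine carbon. C5-C4 forms between these two carbons, and N9-H4 forms between the amino nitrogen and the hydrogen released from C4. At the saddle point, C4, C5, N9 and H4 form a ring of four atoms. New in `[H]/N=[C:4](C)/[C:5](C)=N/[H]` is the C5-C4 bond: C4 and C5 each now bear a methyl group, an imine nitrogen and the other carbon. New in the ammonia `[NH3:9]` is N9-H4: N9 now bears three hydrogens and no carbon. In this class two molecules meet at the saddle point; its barriers here are measured from the separated molecules, at B3LYP-D3(BJ)/def2-SVP, gas phase, on that level's own geometries and harmonic frequencies. To the electronic barrier is added the change in zero-point energy, the energy that a molecule's vibrations keep even at absolute zero. This step's barrier goes from 69.5 kcal/mol in electronic energy to 68.1 kcal/mol with zero-point energy: by -1.4 kcal/mol. Counted over 130 of the class's steps, the correction has a median of -1.6 kcal/mol; the middle four fifths reach from -2.6 kcal/mol to -0.4 kcal/mol; the step told here lies inside that range. For a further step of the class: its electronic barrier less 1.6 kcal/mol, margin 1.2 kcal/mol: enough in at least four of five counted steps. Tried on this step: 69.5 kcal/mol with 1.6 kcal/mol taken off comes to 67.9 kcal/mol; the calculation gives 68.1 kcal/mol: 0.2 kcal/mol off, inside the margin.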